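`COC(=O)[CH:7]=[N+:4]=[N-:9].C/[CH:3]=[N:2]/C`

The bonds of this step change in a ring of five atoms, C7, N4, N9, N2 and C3: `COC(=O)[CH:7]=[N+:4]=[N-:9].C/[CH:3]=[N:2]/C>>COC(=O)[C@@H:7]1[N:4]=[N:9][N:2](C)[C@H:3]1C`. The step drawn here, read from left to right, is a 1,3-dipolar cycloaddition of a diazo compound to an imine. Two molecules stand on the left. One is methyl diazoacetate, in which C7 bears the ester group and one hydrogen, and the chain C7, N4, N9 carries a formal positive charge on N4 and a formal negative charge on N9. The other is an imine with a double bond between C3 and N2; C3 bears a methyl group and one hydrogen, N2 bears a methyl group, and the two methyl groups are drawn trans across the double bond. One molecule stands on the right, a triazoline, which is a neutral five-membered ring with three adjacent nitrogen atoms. Two bonds form: C7-C3 joins the carbon end of the diazo unit to the imine carbon, and N9-N2 joins the terminal nitrogen of the diazo unit to the imine nitrogen. No atom leaves, and no bond is lost outright. C7-N4 drops to a single bond, and C3-N2 drops to a single bond. The formal charges on N4 and N9 are absent from the product. C7 and C3 are stereocentres in the product, and each is drawn with a defined configuration. The class is one in which two molecules become one; geometries, harmonic frequencies and energies are all computed at B3LYP-D3(BJ)/def2-SVP in the gas phase; each reaction energy is the difference between the separate, relaxed molecules of the two sides: what the product side has, less what the reactant side has; each species counts as an ideal gas at 1 atm, 298.15 K. For this step the calculation gives a reaction energy of -20.1 kcal/mol in electronic energy and of -2.5 kcal/mol in free energy: its correction is +17.6 kcal/mol. +14.0 kcal/mol is the entropy term by itself: two freely moving molecules have become one, which trades translation and rotation for vibration; the rest of the correction, +3.6 kcal/mol, is zero-point energy and thermal enthalpy. Whatever the class, over 22,021 computed steps in which two molecules become one, the largest with 28 non-hydrogen atoms, the middle one of the corrections is +18.1 kcal/mol; four in five stay between +16.1 kcal/mol and +19.7 kcal/mol; for a similar step of a class not counted here: add 18.1 kcal/mol to its electronic reaction energy; margin 2.0 kcal/mol. That count is mostly of cycloadditions, though, and a whole class of any kind can lie outside its margin, often at about 15 kcal/mol. In this one class 68 steps are counted: median correction +18.6 kcal/mol, four fifths of them between +17.5 kcal/mol and +19.5 kcal/mol; this step lies inside that range. The class's rule gives a further step's reaction energy in free energy as its electronic reaction energy plus 18.6 kcal/mol, give or take 1.1 kcal/mol, that range's farthest reach from its median; neither margin says how accurate a reaction energy is at this level: each measures the spread of the correction. For this step the coarser estimate is -2.0 kcal/mol, the computed value -2.5 kcal/mol: 0.5 kcal/mol away, inside the coarser rule's margin of 2.0 kcal/mol. By the class's rule the estimate is -20.1 kcal/mol plus 18.6 kcal/mol, or -1.5 kcal/mol: a gap of 1.0 kcal/mol to the computed -2.5 kcal/mol, inside that rule's margin of 1.1 kcal/mol; on this step the rule by the count of molecules is the closer of the two.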